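How does the allyl nitrone `C=CC[N+](=C)[O-]` add to the alkene `C=C(C)C(F)(F)F`, and which barrier comes with each of its four ring closures?

Let us start with the drawing, where labels help: `C=CC[N+:9](=[CH2:8])[O-:2]` and `C[C:7](C(F)(F)F)=[CH2:3]`. In the first molecule, C8 is a bare methylene end joined to N9, and N9 carries the allyl group and O2. In the second, C3 is a bare methylene end double-bonded to C7, and C7 carries a methyl group and a trifluoromethyl group. So both substituents of the alkene stand on C7.

The two ends of the nitrone must each find a carbon of the alkene, and there are two ways to do that. One way forms C8-C7 and O2-C3: the substituted carbon ends up at carbon, as in `C=CC[N+:9](=[CH2:8])[O-:2].C[C:7](C(F)(F)F)=[CH2:3]>>C=CC[N:9]1[CH2:8][C@:7](C)(C(F)(F)F)[CH2:3][O:2]1`. The other way forms C8-C3 and O2-C7: the substituted carbon ends up at oxygen, as in `C=CC[N+:9](=[CH2:8])[O-:2].C[C:7](C(F)(F)F)=[CH2:3]>>C=CC[N:9]1[CH2:8][CH2:3][C@@:7](C)(C(F)(F)F)[O:2]1`. In each way C8-N9 drops to a single bond, C7-C3 drops to a single bond, and a five-membered ring closes. Each way also comes in an endo and an exo form with the same bonds. That gives four paths: the endo substituted carbon at carbon path, the exo substituted carbon at carbon path, the endo substituted carbon at oxygen path and the exo substituted carbon at oxygen path.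

What would one expect from the structures alone? The forecaster reasoned that the trifluoromethyl group should polarise the alkene and that C8 should therefore bond to C3. It argued that a bond from C8 to the doubly substituted C7 should be costly, and that the oxygen end should tolerate such a partner. The forecaster expected that both paths with the substituted carbon at oxygen would lie below both paths with the substituted carbon at carbon. The forecaster judged that the exo form should lie slightly lower in each pair, with the trifluoromethyl group kept away from the allyl-bearing nitrogen.

What follows is electronic energy at ωB97M-V/def2-TZVP on geometries from B3LYP-D3(BJ)/def2-SVP in the gas phase wherever nothing else is named, with each barrier counted from the separated molecules. The blind forecast that the barriers would rise in the order the exo substituted carbon at oxygen path, the endo substituted carbon at oxygen path, the exo substituted carbon at carbon path and the endo substituted carbon at carbon path does not hold: in rising order of the barrier in electronic energy above the separated molecules at ωB97M-V/def2-TZVP//B3LYP-D3(BJ)/def2-SVP in the gas phase: the exo substituted carbon at oxygen path, 9.0 kcal/mol; the exo substituted carbon at carbon path, 11.1 kcal/mol; the endo substituted carbon at oxygen path, 12.4 kcal/mol, and the endo substituted carbon at carbon path, 12.9 kcal/mol, about the same.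

Take the two exo paths next. The exo substituted carbon at oxygen path is favoured over the exo substituted carbon at carbon path, of the paths computed, and the barrier in electronic energy above the separated molecules at ωB97M-V/def2-TZVP//B3LYP-D3(BJ)/def2-SVP in the gas phase of the exo substituted carbon at oxygen path lies 2.1 kcal/mol below that of the exo substituted carbon at carbon path.

Turn now to the two sides of the reaction. In rising order of the reaction energy in electronic energy between the separate, relaxed molecules of the two sides at ωB97M-V/def2-TZVP//B3LYP-D3(BJ)/def2-SVP in the gas phase: the endo substituted carbon at oxygen path, -38.0 kcal/mol, and the exo substituted carbon at oxygen path, -38.0 kcal/mol, about the same; the exo substituted carbon at carbon path, -35.1 kcal/mol, and the endo substituted carbon at carbon path, -34.8 kcal/mol, about the same.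

Does the reaction energy go along with the barrier here?

Among the four paths, in two of the three pairs that differ in both, the lower barrier in electronic energy above the separated molecules at ωB97M-V/def2-TZVP//B3LYP-D3(BJ)/def2-SVP in the gas phase goes with the lower reaction energy between the separate, relaxed molecules of the two sides, in the other one with the higher: the two do not go one way together; in two further pairs the barrier differs though the reaction energy does not.

Next come the transition states, where the reacting atoms form a ring of five atoms. One note on the bonds before we read them: the bond orders are of Wiberg's kind, in the IAO basis, at B3LYP-D3(BJ)/def2-SVP.

Begin with the two paths that put the substituted carbon at carbon. C8-C7 has made 41% of its change in bond order at the transition state of the endo substituted carbon at carbon path, and O2-C3 has made 42% of its change in bond order. At the transition state of the endo substituted carbon at carbon path, O2-C3 and C8-C7 are about equally far along, and the transition state of the endo substituted carbon at carbon path is central. The exo partner of that path has the same two bonds to look at. C8-C7 has made 38% of its change in bond order at the transition state of the exo substituted carbon at carbon path, and O2-C3 has made 41% of its change in bond order. O2-C3 and C8-C7 are about equally far along at the transition state of the exo substituted carbon at carbon path, and the transition state of the exo substituted carbon at carbon path is early.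

Now the other way of closing the ring, with C8-C3 and O2-C7 as the bonds to watch. C8-C3 has made 42% of its change in bond order at the transition state of the endo substituted carbon at oxygen path, and O2-C7 has made 32% of its change in bond order. For that endo path, the transition state of the endo substituted carbon at oxygen path is early. Its exo partner comes next. C8-C3 has made 41% of its change in bond order at the transition state of the exo substituted carbon at oxygen path, and O2-C7 has made 31% of its change in bond order. Of that exo path, one fact remains: the transition state of the exo substituted carbon at oxygen path is early.

Finally, the four transition states side by side: in rising order of the synchronicity at the transition state: the exo substituted carbon at oxygen path, 0.86, and the endo substituted carbon at oxygen path, 0.87, about the same; the exo substituted carbon at carbon path, 0.96, and the endo substituted carbon at carbon path, 0.99, about the same. The calculated paths are named endo and exo by the alkene's methyl group. The more usual naming goes by its trifluoromethyl group, and swaps the two words. So wherever the forecast reasons from that group, its exo is the path called endo in the results, and its endo the path called exo, and the verdicts on it should be read with that swap.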